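Note to self: the bonds to make and break in this one, labels as drawn: `O=C(C(F)(F)F)/[CH:6]=[CH:4]/[CH:3]=[CH:5]\[CH:7]=[C:10]=[O:1]>>O=C(C(F)(F)F)[C@H:6]1[C:10](=[O:1])[CH:7]=[CH:5][CH:3]=[CH:4]1`.

The step drawn here, read from left to right, is a six-electron ring closure of a dienylketene to a cyclohexa-2,4-dienone.

One bond is new: C10-C6 forms, and it joins the two ends of the carbon chain. No bond breaks outright. The rest is a shift of double bonds along the chain, so I walk it from the ketene end. C10-C7 drops to a single bond. C7-C5 rises to a double bond. C5-C3 drops to a single bond. C3-C4 rises to a double bond. C4-C6 drops to a single bond.

The reactant `[O:1]=[C:10]=[CH:7]/[CH:5]=[CH:3]\[CH:4]=[CH:6]\C(=O)C(F)(F)F` is an open chain, and the six carbons to track are C10, C7, C5, C3, C4 and C6. Its ketene unit is O1, C10 and C7, with C10 doubly bonded to both neighbours. The double bond between C3 and C5 is drawn cis, with C4 and C7 on the same side. The double bond between C4 and C6 is drawn trans, with C3 and the ketone carbon on opposite sides.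

What the reacting atoms carry, as drawn: C10 has no hydrogen, only O1 and its one carbon neighbour, C7. C7, C5, C3 and C4 each bear one hydrogen and no other group. C6 bears one hydrogen and a ketone group, and the carbonyl carbon of that ketone carries a trifluoromethyl group. This carbonyl carbon has no label and stays outside the chain of reacting atoms. So the two carbons that meet are the central ketene carbon C10 and the acyl-bearing alkene carbon C6.

The product `[O:1]=[C:10]1[CH:7]=[CH:5][CH:3]=[CH:4][C@H:6]1C(=O)C(F)(F)F` is a six-membered ring ketone. In it, C10 is the ring carbonyl carbon, still attached to O1, and it has single bonds to C6 and C7. C6 now has four different neighbours: hydrogen, C10, C4 and the ketone carbon. It is drawn as a stereocentre and stands between two carbonyl carbons. The ring double bonds are C7-C5 and C3-C4.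

Where on the path between these two structures does the saddle point lie, and where does that stand among steps of this class?

Counted from the minimum at the reactant end of the path, the energies are electronic, at B3LYP-D3(BJ)/def2-SVP in the gas phase; how far a bond has come is measured by the share made of its change in Wiberg bond order from end to end of the path. This step's barrier is 6.0 kcal/mol and its reaction energy -20.8 kcal/mol. At the saddle point C10-C6 measures 2.25 Å (bond order 0.25). 25%: so far the forming bond has come at the saddle point; over 94 steps of the class, computed alike, the median is 28%, and the middle eight tenths run from 25% to 29%: this step lies at the lower edge of that span, within a point of its end. Of these steps the half with a reaction energy of -28.2 kcal/mol or under has its saddle points at a median of 27%, the other half at 28%: within a point of each other: in this class the two halves do not part; this step is of the less downhill half. Beside two other classes computed alike, from the most downhill on, each with its median reaction energy and the median of how far the bonds have come at its saddle points: 222 steps of the kind a diimide reduction of an alkene: -71.4 kcal/mol, 21%; this step's own class, 94 steps: -28.2 kcal/mol, 28%; 143 steps of the kind a [2+2] cycloreversion of a beta-lactone to a ketene and a carbonyl compound: +25.4 kcal/mol, 62%. Within 3 points of the median of this step's class: there lie eight of ten or more of its steps, and so much a next step of the class has to allow for.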